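`CC(C)(C)[CH2:6][C:7](=O)[CH:2]=[N+:5]=[N-:4]`

Notes on this one, reading the groups straight off the drawing. C6 is a methylene carbon: it has two hydrogens, a tert-butyl group, and C7 as its neighbours. C7 is the carbonyl carbon, double-bonded to its oxygen, with C6 on one side and C2 on the other. C2 is the diazo carbon: it carries one hydrogen and is double-bonded as drawn to N5. N5 has the formal positive charge and is double-bonded to N4, which has the formal negative charge. The molecule is neutral overall and has no ring. Labelled, the reactant is `CC(C)(C)[CH2:6][C:7](=O)[CH:2]=[N+:5]=[N-:4]`; plain, it is `CC(C)(C)CC(=O)C=[N+]=[N-]`.

Now the changes at these atoms, all in the same step. C2-N5 breaks, and the two nitrogens leave as a separate molecule. C6-C7 breaks and the new bond C6-C2 forms. C7-C2 rises to a double bond. N5-N4 rises to a triple bond.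

The organic product is the ketene `CC(C)(C)[CH2:6][CH:2]=[C:7]=O`. Going through it atom by atom: the tert-butyl group is still on C6, and C6 still has its two hydrogens, but its other neighbour is now C2. C2 keeps its one hydrogen, and it now has C6 and C7 as its carbon neighbours. C7 ends up with two neighbours, C2 and its oxygen, and that oxygen is still double-bonded to it. The chain as drawn runs from the tert-butyl group through C6 and C7 to C2 in the reactant, and through C6 and C2 to C7 in the product. The carbonyl oxygen now sits at the end of the chain. The second product is dinitrogen, `[N:5]#[N:4]`, made of N5 and N4 and carrying no formal charges.

For this reaction's class there is a card, counted over 56 reactions that we computed ourselves; as drawn, each is a Wolff rearrangement, and each has a path that joins its two ends; all of them start from a diazoketone in which a primary carbon shifts (Wolff). The level is ωB97M-V/def2-TZVP//B3LYP-D3(BJ)/def2-SVP in the gas phase, the energies are electronic, and a barrier counts from the minimum at the reactant end of the path. Eight of ten barriers of the card lie between 33.0 kcal/mol and 36.1 kcal/mol; the median is 34.0 kcal/mol. How far such an estimate carries, the members show: left out in turn and given the median of the others, they are missed by 1.0 kcal/mol on the mean; for 88% of them the estimate lies within two kcal/mol. The card's estimate for this reaction, made without it, comes to 34.0 kcal/mol. Calculated, the barrier is 33.4 kcal/mol. Against the card's middle eight tenths this barrier lies inside the span. The estimate missed by 0.6 kcal/mol, too high; that is about as large as the card's mean error of 1.0 kcal/mol. At the saddle point, for C6-C2 the card's middle eight tenths run from 2.20 Å to 2.24 Å, the card's estimate is 2.22 Å, the calculated length 2.21 Å; for C6-C7 the card's middle eight tenths run from 1.59 Å to 1.64 Å, the card's estimate is 1.60 Å, the calculated length 1.58 Å; for C2-N5 the card's middle eight tenths run from 2.11 Å to 2.23 Å, the card's estimate is 2.19 Å, the calculated length 2.22 Å. By how far its bonds have changed, this is an early transition state.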